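Notes to self: what "the barrier" means for this one step.

Start with the drawing. In `COc1cc[n:1]cc1` the ring nitrogen N1 carries no substituent, and the methoxy group sits on the ring carbon across from it. In `C=CC[CH2:7][Cl:5]` the chlorine Cl5 sits on the methylene carbon C7. The carbon next to C7 is a second methylene, and that one carries the vinyl group.

The step as drawn is `COc1cc[n:1]cc1.C=CC[CH2:7][Cl:5]>>C=CC[CH2:7][n+:1]1ccc(OC)cc1.[Cl-:5]`. N1-C7 forms and C7-Cl5 breaks in the same step. On the right the ring nitrogen has a positive formal charge and Cl5 is a free chloride anion.

The step drawn here, read from left to right, is a Menshutkin-type alkylation of an azine at nitrogen by an alkyl halide.

What would one guess from the structures alone? The forecaster reasoned that the methoxy group should raise the nucleophilicity of N1. It reasoned that C7 should behave like the carbon of a simple primary alkyl chloride. The vinyl group was thought to be too far away to help at C7. The forecaster judged chloride to be a moderate leaving group. These were the points it expected to set the barrier.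

For the reaction energy, the forecaster expected both ions to be well solvated by the polar medium. It reasoned that the new carbon-nitrogen bond and the ion solvation should roughly offset the lost carbon-chlorine bond. The forecaster concluded that the reaction should run downhill.

Now the numbers, and first the convention for everything below: unless something else is named, an energy here is an electronic energy at ωB97M-V/def2-TZVP on geometries from B3LYP-D3(BJ)/ma-def2-SVP (with p functions on hydrogen) in a conductor-like polarizable continuum model of acetonitrile, and a barrier is counted from the separated molecules; the geometries were optimised in that medium too.

In the calculation the saddle point carries a barrier of 19.0 kcal/mol in electronic energy above the separated molecules at ωB97M-V/def2-TZVP//B3LYP-D3(BJ)/ma-def2-SVP (with p functions on hydrogen) in a conductor-like polarizable continuum model of acetonitrile. The blind forecast of 23.0 kcal/mol for the barrier in electronic energy above the separated molecules at ωB97M-V/def2-TZVP//B3LYP-D3(BJ)/ma-def2-SVP (with p functions on hydrogen) in a conductor-like polarizable continuum model of acetonitrile came out 4.0 kcal/mol too high.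

Where does the count start? The separated molecules are one zero. The two partners also form a complex, and that gives a second zero.

The same saddle point then carries a barrier of 22.7 kcal/mol in electronic energy above the complex of the two partners at ωB97M-V/def2-TZVP//B3LYP-D3(BJ)/ma-def2-SVP (with p functions on hydrogen) in a conductor-like polarizable continuum model of acetonitrile.

How far apart do the two zeros lie? Counted from the complex of the two partners the barrier in electronic energy at B3LYP-D3(BJ)/ma-def2-SVP (with p functions on hydrogen) in a conductor-like polarizable continuum model of acetonitrile is 4.5 kcal/mol higher than counted from the separated molecules. One caution: in a basis of this size each partner borrows the other's basis functions once the two are close, which lowers the complex and the transition state by a few kcal/mol against the separated molecules (basis-set superposition).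

Next variable: keep the geometries and change the level. With the saddle point and the minima on both sides kept as optimised at B3LYP-D3(BJ)/ma-def2-SVP (with p functions on hydrogen), the barrier in electronic energy above the separated molecules in a conductor-like polarizable continuum model of acetonitrile comes to 12.2 kcal/mol at B3LYP-D3(BJ)/ma-def2-SVP (with p functions on hydrogen), 20.4 kcal/mol at M06-2X/def2-TZVP, 19.4 kcal/mol at ωB97X-D/def2-TZVP and 19.0 kcal/mol at ωB97M-V/def2-TZVP.

The last knob is the medium, with three settings in a row. First comes this one: going from the gas phase to a conductor-like polarizable continuum model of dichloromethane at B3LYP-D3(BJ)/ma-def2-SVP (with p functions on hydrogen), both on the geometries optimised in a conductor-like polarizable continuum model of acetonitrile, in electronic energy, lowers the barrier, counted from the separated molecules, by 4.6 kcal/mol. The second setting reads like this: going from the gas phase to a conductor-like polarizable continuum model of acetonitrile at B3LYP-D3(BJ)/ma-def2-SVP (with p functions on hydrogen), both on the geometries optimised in a conductor-like polarizable continuum model of acetonitrile, in electronic energy, lowers the barrier, counted from the separated molecules, by 5.2 kcal/mol. And for the third, going from the gas phase to a conductor-like polarizable continuum model of water at B3LYP-D3(BJ)/ma-def2-SVP (with p functions on hydrogen), both on the geometries optimised in a conductor-like polarizable continuum model of acetonitrile, in electronic energy, lowers the barrier, counted from the separated molecules, by 5.3 kcal/mol.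

That leaves the question of where the step leads.

The path ends on a reaction energy of -18.5 kcal/mol in electronic energy between the minima at the two ends of the path at ωB97M-V/def2-TZVP//B3LYP-D3(BJ)/ma-def2-SVP (with p functions on hydrogen) in a conductor-like polarizable continuum model of acetonitrile. The same two minima give a reaction energy of -25.9 kcal/mol in electronic energy between the minima at the two ends of the path at B3LYP-D3(BJ)/ma-def2-SVP (with p functions on hydrogen) in a conductor-like polarizable continuum model of acetonitrile. The separated molecules give a reaction energy of -15.3 kcal/mol in electronic energy between the separate, relaxed molecules of the two sides at ωB97M-V/def2-TZVP//B3LYP-D3(BJ)/ma-def2-SVP (with p functions on hydrogen) in a conductor-like polarizable continuum model of acetonitrile. The blind forecast of -9.0 kcal/mol for the reaction energy in electronic energy between the separate, relaxed molecules of the two sides at ωB97M-V/def2-TZVP//B3LYP-D3(BJ)/ma-def2-SVP (with p functions on hydrogen) in a conductor-like polarizable continuum model of acetonitrile came out 6.3 kcal/mol too high.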